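At the reactant end of the path every bond stands as drawn on the left of this reaction: `C[C:5](C)(/[CH:3]=[CH:1]/C1CCCC1)[O:9][C:7]#[N:4]>>C[C:5](C)=[CH:3][C@@H:1](C1CCCC1)[N:4]=[C:7]=[O:9]`. As drawn, from left to right, this step is a [3,3]-sigmatropic rearrangement of an allylic cyanate or thiocyanate to an isocyanate or isothiocyanate. On the left, C5 carries two methyl groups, the oxygen O9 and the alkene carbon C3. C3 is double-bonded to C1, and C1 bears a cyclopentyl ring of five carbons. O9 is bonded to C7, and C7 is triple-bonded to N4; C7 and N4 form the cyano group on O9. On the right, N4 is bonded to C1, O9 has parted from C5, and the atoms N4, C7 and O9 form the isocyanate group. One new bond forms, N4-C1, and one bond breaks, O9-C5. The drawing also moves the multiple bonds: C3-C1 drops to a single bond, C5-C3 rises to a double bond, C7-O9 rises to a double bond, and the triple bond N4-C7 becomes a double bond. C1 is a stereocentre on the right. At the transition state the reacting atoms N4, C7, O9, C5, C3 and C1 form a ring of six atoms. The open matters are how high that transition state stands, where it lies, and in what sequence N4-C1 and O9-C5 change.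

Unless the sentence names something else, read every energy as electronic energy at B3LYP-D3(BJ)/def2-SVP in the gas phase and every barrier as measured from the minimum at the reactant end of the path. The charges are IAO charges and the bond orders are of Wiberg's kind, in the IAO basis. The two bonds to follow are N4-C1 and O9-C5. The point at 1% of the stretch of the path in which the bonds change has an electronic energy at B3LYP-D3(BJ)/def2-SVP in the gas phase of 3.6 kcal/mol above the minimum at the reactant end of the path, with 2.91 Å for N4-C1 (bond order 0.02), 1.61 Å for O9-C5 (0.69).

Where on the path does the transition state lie? The transition state is reached at 35% of the stretch of the path in which the bonds change. How far have the forming and breaking bonds come at that saddle point? The two forming and breaking bonds have made 41% of their change in bond order at the transition state, on average: by that measure (under 40% early, over 60% late) it is central; where it lies on the way, in per cent of the stretch, is another measure. Which of N4-C1 and O9-C5 has come further there? At the transition state, N4-C1 is less advanced than O9-C5. How high is the climb to the transition state? The calculation gives a barrier of 8.6 kcal/mol in electronic energy above the minimum at the reactant end of the path at B3LYP-D3(BJ)/def2-SVP in the gas phase, set beside a barrier of 14.5 kcal/mol in electronic energy above the minimum at the reactant end of the path at ωB97M-V/def2-TZVP//B3LYP-D3(BJ)/def2-SVP in the gas phase.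

Do the two bonds change together or one after the other? Along the path O9-C5 changes before N4-C1. O9-C5 is half changed at 22% of the stretch of the path in which the bonds change, and N4-C1 is half changed at 71% of that stretch. The path has a single stage.

Then N4-C1 and O9-C5 are read once more. The point at 97% of the stretch of the path in which the bonds change has an electronic energy at B3LYP-D3(BJ)/def2-SVP in the gas phase of 15.0 kcal/mol below the minimum at the reactant end of the path, with 1.57 Å for N4-C1 (bond order 0.84), 2.77 Å for O9-C5 (0.01). At 97% of that stretch the path is not yet at its end: the energy there lies 12.8 kcal/mol above the minimum at the product end of the path. The step comes out with a reaction energy of -27.8 kcal/mol in electronic energy between the minima at the two ends of the path at B3LYP-D3(BJ)/def2-SVP in the gas phase.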